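I start with the drawing. `CO/[CH:5]=[CH:9]/[CH:7]=[CH2:6].CO/[CH:8]=[CH:2]/C=O>>CO[C@@H:5]1[CH:9]=[CH:7][CH2:6][C@H:8](OC)[C@H:2]1C=O` is the methoxy member. The diene `[CH2:6]=[CH:7]/[CH:9]=[CH:5]/OC` carries a methoxy group on C5, one of its two ends. The other partner, `CO/[CH:8]=[CH:2]/C=O`, has a formyl group on C2 and a second methoxy group on C8. Two bonds form: C6-C8 and C5-C2. A ring of six carbons closes.

Now the other member. `C/[CH:5]=[CH:9]/[CH:7]=[CH2:6].CO/[CH:8]=[CH:2]/C=O>>CO[C@@H:8]1[CH2:6][CH:7]=[CH:9][C@H:5](C)[C@H:2]1C=O` is the methyl member. I see one change: the group on C5 is a methyl group here. C5 is an atom that gains a bond. I place the change directly on a reacting atom, then. The partner with C8 and C2 stays as drawn.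

The forecaster reasoned that a methoxy group on a diene end would donate strongly through its oxygen lone pair. It thought a methyl group would donate only weakly. The forecaster judged that this electronic advantage would outweigh all else. The forecaster expected the methoxy diene to have the lower barrier. It reasoned that the push-pull character of the dienophile would blunt the gap between the two.

Unless something else is named, an energy here is an electronic energy at ωB97M-V/def2-TZVP on geometries from B3LYP-D3(BJ)/def2-SVP in the gas phase and a barrier is counted from the separated molecules. The members are compared by their exo transition states, and the endo ones are left out. On the two barriers, the blind forecast that the methoxy member would have the lower barrier holds: the barrier in electronic energy above the separated molecules at ωB97M-V/def2-TZVP//B3LYP-D3(BJ)/def2-SVP in the gas phase for the methoxy member, 22.6 kcal/mol, is lower than that for the methyl member, 24.6 kcal/mol. The blind forecast of 3.5 kcal/mol for the gap by which the methoxy member would lie below the other, both barriers taken in electronic energy above the separated molecules at ωB97M-V/def2-TZVP//B3LYP-D3(BJ)/def2-SVP in the gas phase, came out 1.5 kcal/mol too large, which counts as a hit. In the calculation, the barrier in electronic energy above the separated molecules at ωB97M-V/def2-TZVP//B3LYP-D3(BJ)/def2-SVP in the gas phase of the methoxy member lies 2.0 kcal/mol below that of the methyl member.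

I have the barriers. Now I look inside each transition state. The group sits on C5. The bond to ask about next is C5-C2. By bond order is meant the Wiberg bond order in the IAO basis, at B3LYP-D3(BJ)/def2-SVP. Side by side, the share of its change in bond order that C5-C2 has made at the transition state of the methyl member, 24%, is larger than that at the transition state of the methoxy member, 15%.

Next I weigh the two new bonds within each member. At the transition state of the methoxy member, C5-C2 is less advanced than C6-C8. Turning to the methyl member, at the transition state of the methyl member, C6-C8 is further along than C5-C2.

Now C6-C8, at the other end of the diene. The two members are about the same in the mean share of their change in bond order that the two forming bonds have made and the share of its change in bond order that C6-C8 has made, all at the transition state.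

How evenly do the two new bonds change within one member? The synchronicity at the transition state of the methyl member, 0.62, is larger than that at the transition state of the methoxy member, 0.44.

Where on the path does the saddle point sit? The transition state is early in both members.

Where does the step end? I go to the ring product of each member. The reaction energy in electronic energy between the separate, relaxed molecules of the two sides at ωB97M-V/def2-TZVP//B3LYP-D3(BJ)/def2-SVP in the gas phase for the methyl member, -36.3 kcal/mol, is lower than that for the methoxy member, -32.8 kcal/mol.

I set the barriers side by side once more. The barrier in electronic energy above the separated molecules at B3LYP-D3(BJ)/def2-SVP in the gas phase for the methoxy member, 15.2 kcal/mol, is lower than that for the methyl member, 17.8 kcal/mol.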